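Question: for the step `Fc1cccc([N:8]=[N+:5]=[N-:2])c1.FC(F)(F)OC[C:7]#[CH:3]>>Fc1cccc(-[n:8]2[n:5][n:2][cH:3][c:7]2COC(F)(F)F)c1`, how high is the barrier, how long are the two new bonds at the transition state, and where on the path does that transition state lie?

A forecaster could see the structures, the bonds that change, the level, the medium and what was asked, and it could see no number of the calculation. As drawn, from left to right, this step is a 1,3-dipolar cycloaddition of an azide to an alkyne. Partner A is `[N-:2]=[N+:5]=[N:8]c1cccc(F)c1`, which bears N2, N5 and N8, and partner B is `[CH:3]#[C:7]COC(F)(F)F`, which bears C3 and C7.

The structures can be read as follows. N2 is the terminal nitrogen of the azide, N8 is the nitrogen that carries the meta-fluorophenyl ring, and N5 stands between them. C3 is the terminal carbon of the alkyne and carries a hydrogen, while C7 carries the trifluoromethoxymethyl chain. The bonds that form are N8-C7 and N2-C3. The drawn product has a five-membered ring of three nitrogens and two carbons.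

The forecaster reasoned that both linear partners must bend before bonding can begin. It reasoned that this bending would give the barrier its height. The forecaster judged that the chain on C7 would make the triple bond a somewhat better acceptor. The forecaster argued that this should trim the barrier slightly. For the geometry, one would expect the aryl ring and the ether arm to meet at the N8-C7 contact. The forecaster concluded that this contact should be the longer of the two at the saddle point, with N2-C3 joining the two least hindered termini. The forecaster reasoned that an exothermic ring closure should place the transition state early.

Now the calculation, beginning with the energies. Here the level is ωB97M-V/def2-TZVP//B3LYP-D3(BJ)/def2-SVP in the gas phase, energies are told in enthalpy and a barrier is measured from the separated molecules, save where something else is named. The path has a single stage.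

How do the frontier orbitals of the partners line up? Partner A has the HOMO of partner A at -6.6 eV at B3LYP-D3(BJ)/def2-SVP and the LUMO of partner A at -1.3 eV at B3LYP-D3(BJ)/def2-SVP. Partner B has the HOMO of partner B at -8.0 eV at B3LYP-D3(BJ)/def2-SVP and the LUMO of partner B at 0.0 eV at B3LYP-D3(BJ)/def2-SVP. Across the two partners, the gap from the HOMO of partner A to the LUMO of partner B at B3LYP-D3(BJ)/def2-SVP, 6.6 eV, and the gap from the HOMO of partner B to the LUMO of partner A at B3LYP-D3(BJ)/def2-SVP, 6.7 eV, are about the same.

For the whole step the calculation gives a -69.6 kcal/mol reaction energy in enthalpy between the separate, relaxed molecules of the two sides at ωB97M-V/def2-TZVP//B3LYP-D3(BJ)/def2-SVP in the gas phase.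

The barrier comes next, beginning with the shifts in it. At B3LYP-D3(BJ)/def2-SVP, in electronic energy, a conductor-like polarizable continuum model of toluene in place of the gas phase raises the barrier, counted from the separated molecules, by 1.1 kcal/mol. At B3LYP-D3(BJ)/def2-SVP, in electronic energy, the SMD (solvation model based on density) continuum model of toluene in place of the gas phase moves the barrier, counted from the separated molecules, by 0.2 kcal/mol: the two values count as about the same. At B3LYP-D3(BJ)/def2-SVP, in electronic energy, a conductor-like polarizable continuum model of acetonitrile in place of the gas phase raises the barrier, counted from the separated molecules, by 1.9 kcal/mol. At B3LYP-D3(BJ)/def2-SVP, in electronic energy, the SMD (solvation model based on density) continuum model of acetonitrile in place of the gas phase moves the barrier, counted from the separated molecules, by 0.9 kcal/mol: the two values count as about the same.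

Now the height itself. Level after level on the same structures (the saddle point and the minima on both sides, from B3LYP-D3(BJ)/def2-SVP), the barrier in enthalpy above the separated molecules in the gas phase reads 12.1 kcal/mol at B3LYP-D3(BJ)/def2-SVP, 10.5 kcal/mol at B3LYP-D3(BJ)/6-31G(d), 17.0 kcal/mol at B3LYP-D3(BJ)/def2-TZVP, 21.2 kcal/mol at ωB97X-D/def2-TZVP and 18.6 kcal/mol at ωB97M-V/def2-TZVP. The blind forecast of 25.0 kcal/mol for the barrier in enthalpy above the separated molecules at ωB97M-V/def2-TZVP//B3LYP-D3(BJ)/def2-SVP in the gas phase came out 6.4 kcal/mol too high.

What length does each new bond have at the saddle point? On the side of the aryl-bearing nitrogen, the optimised structure has N8-C7 measuring 2.26 Å at the transition state. The forecast of 2.32 Å for N8-C7 came out 0.06 Å too long, which counts as a hit. On the side of the terminal atoms, the optimised structure has N2-C3 measuring 2.07 Å. The forecast of 2.17 Å for N2-C3 came out 0.10 Å too long, which counts as a hit. Side by side, N2-C3 at the transition state, 2.07 Å, is shorter than N8-C7, 2.26 Å. For comparison, the closed ring has N8-C7 measuring 1.37 Å at the product end of the path and N2-C3 measuring 1.36 Å.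

The last part of the question concerns the position of the saddle point on the path. Charges are IAO charges and bond orders are Wiberg bond orders in the IAO basis, at B3LYP-D3(BJ)/def2-SVP. The two new contacts carry a bond order of 0.25 for N8-C7 at the transition state and a bond order of 0.35 for N2-C3. Inside the two partners, the same structure has a bond order of 2.10 for N5-N2 and a bond order of 2.51 for C7-C3. How far have the new bonds come? N8-C7 stands at 20% of its change in bond order, and N2-C3 stands at 26% of its change in bond order. On average the two forming bonds stand at 23% of their change in bond order, and the same structure has a synchronicity of 0.88 at the transition state. On where the saddle point lies along the path, the blind forecast that the transition state would be early holds: the saddle point is early.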